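Two bonds have to be made in the reaction `O=[C:3]=[CH2:8].FC[C:6]#[CH:5]>>O=[C:3]1[CH2:8][C:6](CF)=[CH:5]1`: C8-C6 and C3-C5. The step drawn here, read from left to right, is a [2+2] cycloaddition of a ketene with an alkyne to a cyclobutenone. The ketene `O=[C:3]=[CH2:8]` is a chain of three heavy atoms, oxygen, C3 and C8, with C3 in the middle carrying a double bond to each neighbour. C8 is its methylene end and bears two hydrogens, while C3 bears no hydrogen. The alkyne `FC[C:6]#[CH:5]` holds the triple bond C5-C6. C5 is the terminal alkyne carbon and bears one hydrogen. C6 bears the fluoromethyl group, the one substituent of the alkyne. Each new bond joins one carbon of the ketene to one carbon of the alkyne: the methylene end C8 bonds to the substituted carbon C6, and the carbonyl carbon C3 bonds to the terminal carbon C5. Beside these two new bonds, two bonds change order. C8-C3 drops to a single bond, and C5-C6 drops to a double bond. The carbon-oxygen double bond at C3 stands in both drawings, as do the hydrogens on C8 and C5 and the whole fluoromethyl group, whose carbon and fluorine take no part in the bond changes. The product `O=[C:3]1[CH:5]=[C:6](CF)[CH2:8]1` has a new four-membered ring of C3, C8, C6 and C5. In it C3 is a ring ketone carbon, C8 is a ring methylene, and the one remaining double bond of the ring joins C5 to C6, with the fluoromethyl group on C6 and the hydrogen on C5. The geometries come from B3LYP-D3(BJ)/def2-SVP; the barriers, electronic energies in the gas phase, count from the separated molecules. The barrier of this step: 24.2 kcal/mol at B3LYP-D3(BJ)/def2-SVP; 26.5 kcal/mol at B3LYP-D3(BJ)/def2-TZVP; the move, +2.3 kcal/mol. The 33 steps of its class computed alike show +2.9 kcal/mol in the median for that change, eight of ten between +2.2 kcal/mol and +3.8 kcal/mol: this step lies inside that span. A next step of this class computed alike: its barrier at B3LYP-D3(BJ)/def2-SVP plus the class's median, give or take 0.9 kcal/mol, is what to expect at B3LYP-D3(BJ)/def2-TZVP: it held in eight of ten or more of these steps. This step's own sum, 27.1 kcal/mol, misses its barrier at B3LYP-D3(BJ)/def2-TZVP by 0.6 kcal/mol: within the allowance; taken as it is, the barrier at B3LYP-D3(BJ)/def2-SVP misses that at B3LYP-D3(BJ)/def2-TZVP by 2.3 kcal/mol; this step is itself among the 33 steps counted.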